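`CO[C:7](=O)[C@@:5]1(C)[CH:8]=[CH:4][C:1](c2cc(F)cc(F)c2)=[CH:6]1>>CO[C:7](=O)[C@H:6]1[C:5](C)=[CH:8][CH:4]=[C:1]1c1cc(F)cc(F)c1`

`COC(=O)O[C:1]1=[CH:6][C@:5](C)([C:7](=O)OC)[CH:8]=[CH:4]1>>COC(=O)O[C:1]1=[CH:4][CH:8]=[C:5](C)[C@H:6]1[C:7](=O)OC`

Read from left to right, both reactions drawn here are of one class: each is a [1,5]-sigmatropic shift of an acyl group around a cyclopentadiene ring.

The single change between the two structures is the group on C1: the 3,5-difluorophenyl member carries a 3,5-difluorophenyl group there, bound through a ring carbon, and the methoxycarbonyloxy member carries a methoxycarbonyloxy group, bound through an oxygen atom. Everything else in the two reactants is the same. Each reactant is a cyclopentadiene with a ring of five carbon atoms. Read round the ring, the atoms run C1, C6, C5, C8, C4, and the drawn double bonds are C6-C1 and C4-C8. C4, C6 and C8 each carry one hydrogen. C5 is the saturated ring atom and bears a methyl group and a methyl ester group, whose carbonyl carbon is C7.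

In both reactions C7-C6 forms and C7-C5 breaks, so the ester group passes from C5 to its ring neighbour C6. In the drawn structures, C6-C1 drops to a single bond, C1-C4 rises to a double bond, C4-C8 drops to a single bond and C5-C8 rises to a double bond. C1 belongs to neither C7-C6 nor C7-C5. It stands next to C6, the atom that gains the bond to C7, and C6 lies between it and C5. Each product is again a cyclopentadiene, with C6 now the saturated ring atom, bearing one hydrogen and the ester group, while C5 bears the methyl group and C1 bears the varied group.

No structure is optimised anew for either level: the geometries are those of B3LYP-D3(BJ)/def2-SVP; the two barriers have the same kind of zero: the reactant at its lowest located minimum; the numbers compared are electronic energies in the gas phase; at 1.0 kcal/mol or less a gap counts as too close to call.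

At B3LYP/def2-SVP one finds a barrier of 26.3 kcal/mol for the 3,5-difluorophenyl member and of 28.4 kcal/mol for the methoxycarbonyloxy member; the gap is 2.1 kcal/mol, and the lower barrier is the 3,5-difluorophenyl member's.

The barriers at B3LYP-D3(BJ)/def2-SVP are 26.5 kcal/mol for the 3,5-difluorophenyl member and 28.7 kcal/mol for the methoxycarbonyloxy member: the 3,5-difluorophenyl member has the lower barrier, by 2.2 kcal/mol.

The 3,5-difluorophenyl member's barrier moves by +0.2 kcal/mol from B3LYP/def2-SVP to B3LYP-D3(BJ)/def2-SVP, the methoxycarbonyloxy member's by +0.3 kcal/mol; the methoxycarbonyloxy member's barrier less the 3,5-difluorophenyl member's makes a gap of +2.1 kcal/mol before the change and of +2.2 kcal/mol after, a move of 0.1 kcal/mol.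

With 119 pairs of 98 reactions of this class counted, the same change of level moves a barrier by 0.6 kcal/mol in the median and a pair's gap by 0.2 kcal/mol, sizes without sign; eight of ten gaps move by 0.7 kcal/mol or less; the order that is called at B3LYP/def2-SVP, in 32 pairs, stands at B3LYP-D3(BJ)/def2-SVP in 25, is turned round in none and is too close to call in 7; the class's count takes in this pair too.

If a further pair of this class is in question, take the gap at B3LYP/def2-SVP as the estimate of the gap at B3LYP-D3(BJ)/def2-SVP, usually to within 0.7 kcal/mol; a single barrier is another matter: its median move, 0.6 kcal/mol, is at least twice the gap's, 0.2 kcal/mol; these numbers leave aside how near either level comes to the truth.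

This pair's own move of the gap, 0.1 kcal/mol, lies within the 0.7 kcal/mol that covers eight cases of ten; the order of the two holds, with the 3,5-difluorophenyl member the lower at B3LYP/def2-SVP as at B3LYP-D3(BJ)/def2-SVP.

How often such an estimate holds was counted on some computed cases of the class; for further cases it may hold less often.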